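`C[CH:5]([CH:8]=[C:2]=[O:9])[NH:4]O`

A: Four atoms make up the ring in which everything happens: N4, C5, C8 and C2. In the reactant `C[CH:5]([CH:8]=[C:2]=[O:9])[NH:4]O` three of the ring's sides are already bonds. N4 sits on C5, C5 is joined to C8, and C8 is joined to the ketene carbon C2, which carries O9.

B: And the fourth side is the open one. N4 and C2 are unconnected in the reactant.

A: Yes. N4-C2 forms, which closes the ring of four atoms. N4-C5 breaks. The nitrogen keeps its hydroxyl group and its hydrogen and moves from C5 to C2.

B: What is drawn at the other end?

A: The product is `C/[CH:5]=[CH:8]/[C:2](=[O:9])[NH:4]O`. C8-C5 rises to a double bond, and C2-C8 drops to a single bond. The methyl group stays on C5 throughout.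

B: Then I have three questions. Do N4-C2 and N4-C5 change in one motion or in sequence? Where on the path does the transition state lie? How high is the climb?

A: Two conventions are needed. On the bonds, by bond order is meant the Wiberg bond order in the IAO basis, by charge the IAO charge. On the energies, what follows is electronic energy at B3LYP-D3(BJ)/def2-SVP in the gas phase wherever nothing else is named, with each barrier counted from the minimum at the reactant end of the path.

B: Start near the reactant end. Look at the nitrogen there, and at its distance to each of its two carbon partners.

A: The calculation gives the following: at 25% of the stretch of the path in which the bonds change the electronic energy at B3LYP-D3(BJ)/def2-SVP in the gas phase is 14.1 kcal/mol above the minimum at the reactant end of the path, with N4-C2 at 1.80 Å (bond order 0.48), N4-C5 at 1.51 Å (0.92).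

B: That is one place on the path. What does the calculation say about the sequence as a whole?

A: Followed from end to end, along the path N4-C5 lags behind N4-C2.

B: Is there a resting place between the two events?

A: As for the shape, the path runs in two stages through a single transition state, with no minimum between them.

B: Now my second question, the position of the top.

A: The calculation finds that the transition state comes at 62% of the stretch of the path in which the bonds change.

B: And the height there?

A: The calculation gives a barrier of 30.0 kcal/mol in electronic energy above the minimum at the reactant end of the path at B3LYP-D3(BJ)/def2-SVP in the gas phase. On the same geometries the second method gives a barrier of 33.3 kcal/mol in electronic energy above the minimum at the reactant end of the path at ωB97M-V/def2-TZVP//B3LYP-D3(BJ)/def2-SVP in the gas phase.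

B: What remains is the product end. There I want to see the same two distances from nitrogen again, and the energy that goes with them.

A: According to the calculation, at 99% of the stretch of the path in which the bonds change the electronic energy at B3LYP-D3(BJ)/def2-SVP in the gas phase is 3.0 kcal/mol above the minimum at the reactant end of the path, with N4-C2 at 1.40 Å (bond order 1.11), N4-C5 at 2.44 Å (0.07).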